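A dimethoxymethyl group on nitrogen, a methyl group on the neighbouring carbon and an acetyl group on oxygen sit at the reacting atoms of `COC(OC)/[N:5]=[C:6](\C)[O:7][C:1](C)=O>>COC(OC)[N:5]([C:6](C)=[O:7])[C:1](C)=O`. The step drawn here, read from left to right, is a Mumm rearrangement. The reactant is an open chain in which N5 is doubly bonded to C6 and singly bonded to the dimethoxymethyl carbon, which carries two methoxy groups and one hydrogen. C6 bears its methyl group and is singly bonded to O7. The double bond is drawn with the dimethoxymethyl group and this methyl group on the same side, so O7 stands opposite the dimethoxymethyl group across it. O7 links C6 to C1, the carbonyl carbon of the acetyl group, and C1 also bears a methyl group and its own doubly bonded oxygen. Two atoms, C6 and O7, thus lie between N5 and C1 in the reactant. Four bonds change in the step, all among these four labelled atoms. The N5-C1 bond forms and the O7-C1 bond breaks, which transfers the acetyl group from oxygen to nitrogen. In the same step the C6-O7 bond rises to a double bond and the C6-N5 bond drops to a single bond. In the product N5 bears three carbon groups: the dimethoxymethyl group and two acetyl groups, one built on C1 and one on C6, with O7 as the carbonyl oxygen of C6. The dimethoxymethyl group and both methyl groups keep their bonds as drawn. Geometries from B3LYP-D3(BJ)/def2-SVP; on them electronic energies in the gas phase, barriers from the reactant at its lowest located minimum. The barrier of this step: 16.5 kcal/mol at B3LYP/def2-SVP; 15.7 kcal/mol at B3LYP-D3(BJ)/def2-SVP; the move, -0.8 kcal/mol. In its class, 51 steps computed alike, the same change comes to -0.9 kcal/mol in the median and to between -1.8 kcal/mol and +0.3 kcal/mol in eight of ten: this step lies inside that span. A next step of this class computed alike: its barrier at B3LYP/def2-SVP plus the class's median, give or take 1.2 kcal/mol, is what to expect at B3LYP-D3(BJ)/def2-SVP: it held in eight of ten or more of these steps. For this step too the sum came within the allowance: 15.6 kcal/mol, 0.1 kcal/mol from its barrier at B3LYP-D3(BJ)/def2-SVP; taken as it is, the barrier at B3LYP/def2-SVP misses that at B3LYP-D3(BJ)/def2-SVP by 0.8 kcal/mol; this step is itself among the 51 steps counted.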